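`CCC[NH2+:8][BH3-:5].CC(C)(Cl)[CH:1]=[O:7]`

Notes to self, on this amine borane step.

H8-O7 forms and H5-C1 forms; H8-N8 breaks and B5-H5 breaks. That makes two bonds made and two broken, and both atoms on the move are hydrogens: H8 goes from N8 to O7, and H5 goes from B5 to C1. The reaction as drawn: `CCC[NH2+:8][BH3-:5].CC(C)(Cl)[CH:1]=[O:7]>>CCC[NH:8][BH2:5].CC(C)(Cl)[CH2:1][OH:7]`.

As drawn, from left to right, this step is a transfer of two hydrogens from an amine borane to a carbonyl group.

Now the reactants, one at a time. In `CCC[NH2+:8][BH3-:5]` a propyl group sits on N8. N8 also carries H8 and one other hydrogen, and it has a formal positive charge. B5 is joined directly to N8, carries H5 and two other hydrogens, and has a formal negative charge. In `CC(C)(Cl)[CH:1]=[O:7]` C1 is the carbonyl carbon: it carries one hydrogen, is double-bonded to O7, and is joined to a carbon holding a chlorine and two methyl groups.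

On the other side, `CCC[NH:8][BH2:5]` still has N8 joined to B5, with one hydrogen on N8, two on B5, and both formal charges gone. In `CC(C)(Cl)[CH2:1][OH:7]` the former H5 is on C1 and the former H8 is on O7. C1-O7 drops to a single bond. The carbon with the chlorine is drawn alike on both sides.

Two things are open: where the transition state lies, and how the four bonds go relative to each other.

By bond order is meant the Wiberg bond order in the IAO basis, by charge the IAO charge. The setting, unless another is named: electronic energy, B3LYP-D3(BJ)/def2-SVP, the gas phase, with a barrier measured from the complex of the two partners. The path runs in one stage.

Where does the transition state lie? The transition state comes at 37% of the stretch of the path in which the bonds change. At the transition state the four forming and breaking bonds stand, on average, at 32% of their change in bond order; under 40% counts as early and over 60% as late, so it is early; the per cent of the stretch measures something else, the place on the way.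

How high does it stand? The calculation gives a barrier that comes to 8.0 kcal/mol above the complex of the two partners, in electronic energy at B3LYP-D3(BJ)/def2-SVP in the gas phase. Beside it stands a barrier that comes to 11.3 kcal/mol above the complex of the two partners, in electronic energy at ωB97M-V/def2-TZVP//B3LYP-D3(BJ)/def2-SVP in the gas phase.

Now the order. Do H8-O7 and H8-N8 change together, or one after the other? Along the path H8-O7 and H8-N8 change together. H8-O7 reaches half of its change at 46% of the stretch of the path in which the bonds change, and H8-N8 reaches half of its change at 47% of that stretch.

On to H5. How do B5-H5 and H5-C1 stand at the transition state? B5-H5 and H5-C1 are about equally far along at the transition state.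

Across the two hydrogens, which has come further at the transition state, H5-C1 or H8-O7? At the transition state, H5-C1 is further along than H8-O7.

The atoms to watch next are H8 and H5: at 50% of the stretch of the path in which the bonds change, the electronic energy at B3LYP-D3(BJ)/def2-SVP in the gas phase is 1.8 kcal/mol above the complex of the two partners, with H8-O7 at 1.08 Å (bond order 0.59), H5-C1 at 1.18 Å (0.69), H8-N8 at 1.42 Å (0.30), B5-H5 at 1.53 Å (0.25).

Then the same four bonds again: at 97% of that stretch the energy is -12.3 kcal/mol, with H8-O7 at 0.98 Å (bond order 0.80), H5-C1 at 1.11 Å (0.89), H8-N8 at 1.92 Å (0.07), B5-H5 at 2.01 Å (0.05).

At 97% of that stretch the path is not yet at its end: the energy there lies 5.3 kcal/mol above the minimum at the product end of the path. The step as a whole has a -17.6 kcal/mol reaction energy between the minima at the two ends of the path, in electronic energy at B3LYP-D3(BJ)/def2-SVP in the gas phase.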